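`Fc1ccc([C:7]#[N+:2][CH2-:3])cc1.CC(C)[C:4]#[CH:8]`

Two bonds have to be made here, C7-C4 and C3-C8, and the drawn reaction breaks none: `Fc1ccc([C:7]#[N+:2][CH2-:3])cc1.CC(C)[C:4]#[CH:8]>>CC(C)[C:4]1=[CH:8][CH2:3][N:2]=[C:7]1c1ccc(F)cc1`. As drawn, from left to right, this step is a 1,3-dipolar cycloaddition of a nitrile ylide to an alkyne.

Let us read the two partners slowly, one at a time. On the ylide, C7 carries the fluorophenyl ring and is joined to N2 by a triple bond. N2 bears a formal positive charge and is joined to C3, a methylene end with a formal negative charge. On the alkyne, C4 carries the isopropyl group and C8 is the terminal carbon, with its hydrogen. C4-C8 is drawn triple here. Now pair the ends: C7 has to bond to C4, and C3 has to bond to C8. The product is a five-membered ring, with the fluorophenyl group and the isopropyl group on neighbouring ring atoms. Read that ring as drawn and you find N2 double-bonded to C7 and C4 double-bonded to C8, with the formal charges gone. You now have everything that the drawing can give you.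

Two conventions come next. Unless something else is named, barriers are counted from the complex of the two partners and given in electronic energy, in the gas phase, at B3LYP-D3(BJ)/def2-SVP. Also, by bond order is meant the Wiberg bond order in the IAO basis.

Three things are open for you to follow along the path: how high the barrier is, where the transition state lies, and how far the forming bonds have come there. Walk the path from the reactant end with me, and keep C7-C4 and C3-C8 in view. How long are they at a point near the start of the stretch? 3% into the stretch of the path in which the bonds change, the electronic energy at B3LYP-D3(BJ)/def2-SVP in the gas phase stands at 9.2 kcal/mol above the complex of the two partners; C7-C4 is 2.73 Å long (bond order 0.06), C3-C8 is 2.79 Å long (0.06).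

How high is the barrier? The calculation gives a barrier of 13.1 kcal/mol in electronic energy above the complex of the two partners at B3LYP-D3(BJ)/def2-SVP in the gas phase. Beside it stands a barrier of 14.4 kcal/mol in electronic energy above the complex of the two partners at ωB97M-V/def2-TZVP//B3LYP-D3(BJ)/def2-SVP in the gas phase.

Where does the transition state lie on the way? The transition state lies at 28% of the stretch of the path in which the bonds change. How far have the forming bonds come at that transition state? The two forming bonds have made 20% of their change in bond order at the transition state, on average: by that measure (under 40% early, over 60% late) it is early; where it lies on the way, in per cent of the stretch, is another measure. Along the path the bonds change in one stage.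

On the other side of the barrier, how do C7-C4 and C3-C8 stand? 76% into the stretch of the path in which the bonds change, the electronic energy at B3LYP-D3(BJ)/def2-SVP in the gas phase stands at 35.1 kcal/mol below the complex of the two partners; C7-C4 is 2.02 Å long (bond order 0.79), C3-C8 is 1.65 Å long (0.94). The path goes on beyond the point at 76% of that stretch: the energy there is still 48.3 kcal/mol above the minimum at the product end of the path. The step comes out with a reaction energy of -83.4 kcal/mol in electronic energy between the minima at the two ends of the path at B3LYP-D3(BJ)/def2-SVP in the gas phase.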